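`CO[C:7]([O:5][CH2:3][C:8](c1cccc(F)c1)=[CH2:6])=[S:1]>>CO[C:7](=[O:5])[S:1][CH2:6][C:8](c1cccc(F)c1)=[CH2:3]`

`CO[C:7]([O:5][CH2:3][C:8](C1CCCC1)=[CH2:6])=[S:1]>>CO[C:7](=[O:5])[S:1][CH2:6][C:8](C1CCCC1)=[CH2:3]`

Taken from left to right as drawn, each of the two reactions is a [3,3] rearrangement of an O-allylic thiono compound to the S-allylic thiolo compound, drawn as one step.

One group separates the two reactions: the substituent on C8, a 3-fluorophenyl ring in the 3-fluorophenyl member and a cyclopentyl ring in the cyclopentyl member. On the left-hand side of each reaction stands the thiono compound. There C7 carries a methoxy group, a double bond to S1 and a single bond to O5; O5 is bonded to the methylene carbon C3, C3 to C8, and C8 by a double bond to the terminal methylene carbon C6. On the right-hand side stands the thiolo compound, in which S1 links C7 to the methylene carbon C6, and C3 is the terminal methylene carbon. The right-hand side has a new bond, S1-C6, and the bond O5-C3 is lost. C7-O5 rises to a double bond, and S1-C7 drops to a single bond. C3-C8 rises to a double bond, and C8-C6 drops to a single bond. On each side the changed group is attached directly to C8, one of the atoms whose bonds change, and its attachment carbon lies two bonds from C3 and two bonds from C6. The fluorine of the 3-fluorophenyl member stands on the ring carbon meta to that attachment carbon, on no atom whose bonds change.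

Either member's reaction energy is a difference between the reactant and the product, each at its lowest located minimum: right-hand side less left-hand side; the reaction energies compared are electronic ones, for the gas phase; reaction energies are ranked with their signs, the more negative being the lower, and not ranked at 1.0 kcal/mol or less apart; structures are not part of the comparison: reactants and products are those optimised at B3LYP-D3(BJ)/def2-SVP for both levels. The 3-fluorophenyl member's reaction energy at B3LYP-D3(BJ)/def2-SVP amounts to -15.1 kcal/mol, the cyclopentyl member's to -14.1 kcal/mol; with a difference of 1.0 kcal/mol no lower member is named. At ωB97M-V/def2-TZVP, -16.7 kcal/mol is computed as the reaction energy of the 3-fluorophenyl member, -15.6 kcal/mol as that of the cyclopentyl member; the 3-fluorophenyl member's reaction energy is the lower of the two, by 1.1 kcal/mol. Run the cyclopentyl member's reaction forwards and the 3-fluorophenyl member's backwards, on paper: the energy of that exchange is the cyclopentyl member's reaction energy less the 3-fluorophenyl member's. From B3LYP-D3(BJ)/def2-SVP to ωB97M-V/def2-TZVP, -1.6 kcal/mol is the shift of the 3-fluorophenyl member's reaction energy and -1.5 kcal/mol that of the cyclopentyl member's; the difference between the two changes by 0.1 kcal/mol, from +1.0 kcal/mol to +1.1 kcal/mol. For 143 counted pairs from 121 reactions of the class, one reaction energy shifts by 1.5 kcal/mol and a pair's difference by 0.4 kcal/mol (median sizes); in eight pairs out of ten the difference changes by 0.7 kcal/mol at most; a lower member is named at B3LYP-D3(BJ)/def2-SVP in 64 pairs; at ωB97M-V/def2-TZVP that member stays lower in 50, gives way in none, and the call is too close in 14; the pairs counted for the class include this pair. For a pair of the class that was not counted, no correction is applied: the difference at B3LYP-D3(BJ)/def2-SVP is taken over at ωB97M-V/def2-TZVP, and eight times out of ten that misses by 0.7 kcal/mol or less; the lower member stays the lower in 50 of 64 pairs that can be ranked; one reaction energy alone shifts by 1.5 kcal/mol in the median, at least double the 0.4 kcal/mol of a difference; agreement between the two settings is counted; the accuracy of either level is a separate matter. Carried over unchanged, this pair's difference would be off by 0.1 kcal/mol, within the 0.7 kcal/mol allowed; the call is too close at B3LYP-D3(BJ)/def2-SVP; at ωB97M-V/def2-TZVP the lower reaction energy belongs to the 3-fluorophenyl member.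

How often such an estimate holds was counted on some computed cases of the class; for further cases it may hold less often.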